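`CC[N+:2]([BH-:8](C)C)=[C:6](C)C>>CC[N:2]([B:8](C)C)[CH:6](C)C`

`COC[N+:2]([BH-:8](C)C)=[C:6](C)C>>COC[N:2]([B:8](C)C)[CH:6](C)C`

As drawn, from left to right, either reaction is a hydride shift from boron to carbon in the Lewis adduct of a borane and an imine.

Same core in the ethyl member and the methoxymethyl member, drawn in that order: a boron, B8, carries two methyl groups and the hydrogen H8 and is bonded to the nitrogen N2, and N2 is double-bonded to C6, which carries two methyl groups of its own. Formal charges as drawn: plus on N2, minus on B8. The bond changes are shared too: H8-C6 forms, B8-H8 breaks, and C6-N2 drops to a single bond. The one changed group is the third substituent on N2, an atom of the C6-N2 bond and the direct neighbour of both C6 and B8. Either way it attaches to N2 through a methylene carbon. That methylene carries a methyl group in the ethyl member and a methoxy group in the methoxymethyl member, which puts the oxygen two bonds from N2. Each product is neutral as drawn: N2 carries a dimethylboryl group through B8, an isopropyl group through C6, and the ethyl or methoxymethyl group.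

Gaps of 1.0 kcal/mol or less are left uncalled; the numbers compared are electronic energies in the gas phase; one set of geometries, from B3LYP-D3(BJ)/def2-SVP, serves both levels; a barrier means, for both members, the height above the reactant at its lowest located minimum. At B3LYP-D3(BJ)/def2-SVP the calculation gives 25.6 kcal/mol for the ethyl member and 23.9 kcal/mol for the methoxymethyl member; the methoxymethyl member's is the lower by 1.7 kcal/mol. At B3LYP-D3(BJ)/def2-TZVP the barrier is 26.1 kcal/mol for the ethyl member and 24.5 kcal/mol for the methoxymethyl member: the two lie 1.6 kcal/mol apart, and the methoxymethyl member has the lower barrier. Set against B3LYP-D3(BJ)/def2-SVP, B3LYP-D3(BJ)/def2-TZVP moves the ethyl member's barrier by +0.5 kcal/mol and the methoxymethyl member's by +0.6 kcal/mol; with its sign, as the methoxymethyl member's barrier less the ethyl member's, the gap reads -1.7 kcal/mol and then -1.6 kcal/mol: a move of 0.1 kcal/mol. Among 130 counted pairs that 95 reactions of the class form, the sizes of the moves have these medians: 0.3 kcal/mol for a barrier, 0.3 kcal/mol for a gap; for eight of ten gaps the move is 0.5 kcal/mol or less; among the 83 pairs with a called gap at B3LYP-D3(BJ)/def2-SVP the order is the same at B3LYP-D3(BJ)/def2-TZVP for 80, the other way round for none and too close to call for 3; this pair is one of those counted. Where a further pair of the class comes in, the gap at B3LYP-D3(BJ)/def2-TZVP is usually found within 0.5 kcal/mol of the gap at B3LYP-D3(BJ)/def2-SVP; a single barrier moves no further here than a gap: 0.3 kcal/mol in the median against 0.3 kcal/mol; these numbers leave aside how near either level comes to the truth. The gap of this pair moves by 0.1 kcal/mol, which lies within the 0.5 kcal/mol that covers eight cases of ten; the pair's order holds: the methoxymethyl member has the lower barrier at B3LYP-D3(BJ)/def2-SVP and at B3LYP-D3(BJ)/def2-TZVP.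

How often such an estimate holds was counted on some computed cases of the class; for further cases it may hold less often.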